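`CO[c:3]1o[cH:9][cH:5][cH:8]1.FC[CH:6]=[O:7]`

Both reactions start from `CO[c:3]1[cH:8][cH:5][cH:9]o1`, a furan ring with a methoxy group on one of the two carbons bonded to the ring oxygen. Drawn with labels, that carbon is C3; the other one, C9, carries a hydrogen. The partner is an aldehyde, with its carbon C6 and its oxygen O7 as the reacting atoms. The fluoro member is `CO[c:3]1o[cH:9][cH:5][cH:8]1.FC[CH:6]=[O:7]>>CO[C@:3]12O[C@H:9]([CH:5]=[CH:8]1)[O:7][C@H:6]2CF` and the ethoxy member is `CO[c:3]1o[cH:9][cH:5][cH:8]1.CCOC[CH:6]=[O:7]>>CCOC[C@@H:6]1[C@:3]2(OC)O[C@@H:9]([CH:5]=[CH:8]2)[O:7]1`.

Which bonds change? Two bonds form: C3-C6 and C9-O7. In the drawing, C3-C8 drops to a single bond, C5-C9 drops to a single bond, C6-O7 drops to a single bond, and C8-C5 rises to a double bond.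

Where does the one change sit? On the aldehyde, C6 carries a methylene group. That methylene bears a fluorine atom in one member and an ethoxy group in the other. The changed group therefore stands on no reacting atom: it is attached to the methylene, and the methylene is the neighbour of C6, an atom that gains a bond.

What does this do to the barrier? Unless something else is named, an energy here is an electronic energy at ωB97M-V/def2-TZVP on geometries from B3LYP-D3(BJ)/def2-SVP in the gas phase and a barrier is counted from the separated molecules. In the calculation, going from the fluoro member to the ethoxy member raises the barrier in electronic energy above the separated molecules at ωB97M-V/def2-TZVP//B3LYP-D3(BJ)/def2-SVP in the gas phase by 2.1 kcal/mol, from 23.4 kcal/mol to 25.5 kcal/mol.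

What do the transition states look like? In each member, C3, C8, C5, C9, O7 and C6 form a ring of six atoms, and the shape is exo. C3-C6 closes on the atom that carries the changed methylene: how far has it come in each member? C9-O7 closes on O7, the neighbour of C6: how far has that bond come? And how evenly do the two change? By bond order is meant the Wiberg bond order in the IAO basis, at B3LYP-D3(BJ)/def2-SVP. Set side by side in the optimised structures, the two members are about the same in the mean share of their change in bond order that the two forming bonds have made, the share of its change in bond order that C3-C6 has made, the share of its change in bond order that C9-O7 has made and the synchronicity, all at the transition state.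

Where on the path does the saddle point stand? Here, the transition state is central in both members.

Where does each step end? Each product has C3 bonded to C6, with the methoxy group still on C3, and a carbon-carbon double bond between C8 and C5. Computed for the two sides, the reaction energy in electronic energy between the separate, relaxed molecules of the two sides at ωB97M-V/def2-TZVP//B3LYP-D3(BJ)/def2-SVP in the gas phase for the fluoro member, -3.6 kcal/mol, is lower than that for the ethoxy member, -2.3 kcal/mol.

How far does the difference in barrier hang on the level of theory? In the calculation of the geometries, the barrier in electronic energy above the separated molecules at B3LYP-D3(BJ)/def2-SVP in the gas phase for the fluoro member, 20.2 kcal/mol, is lower than that for the ethoxy member, 22.3 kcal/mol.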